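`COC(=O)O[C:5](/[CH:6]=[CH:7]/CCC[CH:1]=[CH2:8])=[CH2:4]`

Start with what you can read off the drawing. C5 carries the methyl carbonate group through an oxygen, and it sits between C4, a methylene end, and C6. C6 is doubly bonded to C7. C7 is tied through a chain of three methylene groups to C1, and C1 is doubly bonded to C8, the other methylene end. Here is the step as drawn: `COC(=O)O[C:5](/[CH:6]=[CH:7]/CCC[CH:1]=[CH2:8])=[CH2:4]>>COC(=O)O[C:5]1=[CH:6][C@@H:7]2CCC[C@@H:1]2[CH2:8][CH2:4]1`.

As drawn, from left to right, this step is an intramolecular Diels-Alder reaction.

Two bonds form, C7-C1 and C4-C8. C6-C5 rises to a double bond, and C7-C6, C5-C4 and C1-C8 each drop to a single bond. The product carries a five-membered ring fused to a six-membered ring.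

What should you expect from these structures alone? The forecaster reasoned that the carbonate oxygen on C5 would bias the frontier interaction toward C4. The forecaster expected C4-C8 to change before C7-C1 since C7-C1 would be held back by the short tether. It thought the alkene C1-C8 would be a poor acceptor and that the path would therefore run in one stage with no intermediate. The forecaster judged the barrier by balancing the gain of a tethered reaction against the cost of the short tether and the weak match of diene and alkene. The forecaster argued that the transition state should lie early because the reaction should be strongly exothermic.

Now turn to the calculation. The level is B3LYP-D3(BJ)/def2-SVP in the gas phase and the energies are given in electronic energy, unless something else is named; a barrier is counted from the minimum at the reactant end of the path. The charges are IAO charges and the bond orders are of Wiberg's kind, in the IAO basis.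

Put your eye on C7-C1 and C4-C8: 26% into the stretch of the path in which the bonds change, the electronic energy at B3LYP-D3(BJ)/def2-SVP in the gas phase stands at 14.4 kcal/mol above the minimum at the reactant end of the path; C7-C1 is 2.51 Å long (bond order 0.13), C4-C8 is 2.41 Å long (0.17).

Where does the transition state lie? The transition state lies at 45% of the stretch of the path in which the bonds change. As for its position on the path, the blind forecast that the transition state would be early holds: judged by how far the bond changes have come, the transition state is early.

How high is that point? The calculation gives a barrier in electronic energy above the minimum at the reactant end of the path at B3LYP-D3(BJ)/def2-SVP in the gas phase that comes to 18.5 kcal/mol. Beside it stands a barrier in electronic energy above the minimum at the reactant end of the path at ωB97M-V/def2-TZVP//B3LYP-D3(BJ)/def2-SVP in the gas phase that comes to 23.6 kcal/mol. On the height, the blind forecast of 23.0 kcal/mol for the barrier in electronic energy above the minimum at the reactant end of the path at B3LYP-D3(BJ)/def2-SVP in the gas phase was 4.5 kcal/mol too high.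

Do the two new bonds change together or one after the other? C4-C8 is half changed at 51% of the stretch of the path in which the bonds change; C7-C1 is half changed at 56% of that stretch. The blind forecast that C4-C8 would change before C7-C1 along the path stays open: the calculation does not settle it. The forecast that the path would run in one stage holds: along the path the bonds change in one stage.

Now return to C7-C1 and C4-C8: 96% into the stretch of the path in which the bonds change, the electronic energy at B3LYP-D3(BJ)/def2-SVP in the gas phase stands at 21.1 kcal/mol below the minimum at the reactant end of the path; C7-C1 is 1.77 Å long (bond order 0.89), C4-C8 is 1.61 Å long (0.96).

At 96% of that stretch the path is not yet at its end: the energy there lies 17.2 kcal/mol above the minimum at the product end of the path. The whole step comes with a reaction energy in electronic energy between the minima at the two ends of the path at B3LYP-D3(BJ)/def2-SVP in the gas phase that comes to -38.3 kcal/mol.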